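Question: how does the barrier of the fragmentation of `C/[CH:9]=[N:1]\[C:3](=O)[CH:5](C)[CH3:6]` into `C=CC` and `CCN=C=O` depend on the level at which the energy is evaluated?

At the saddle point the reacting atoms form a ring of six atoms: C9, N1, C3, C5, C6 and H6. The labelled reaction is `C/[CH:9]=[N:1]\[C:3](=O)[CH:5](C)[CH3:6]>>C[CH:5]=[CH2:6].C[CH2:9][N:1]=[C:3]=O`. In the reactant, H6 sits on the methyl carbon C6, which is bonded to C5; C5 is bonded to the carbonyl carbon C3; C3 is bonded to N1; and N1 is doubly bonded to C9. The hydrogen is handed across the open ends of this chain. C9-H6 forms and C6-H6 breaks. C5-C3 breaks, and this cut divides the molecule into two fragments. C5-C6 rises to a double bond, which gives the alkene. C3-N1 rises to a double bond, which gives the isocyanate group. C9-N1 drops to a single bond, and C9 becomes the methylene carbon of an ethyl group.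

The saddle point and the minima on both sides of it were optimised at B3LYP-D3(BJ)/def2-SVP in the gas phase; every other level enters as a single point on those geometries. Three things are open. How high is the climb? What does the dispersion term contribute to it? How far does the number differ when another level evaluates the same structures?

The convention comes before any energy: barriers are counted from the minimum at the reactant end of the path; unless something else is named they are given in electronic energy, in the gas phase, at B3LYP-D3(BJ)/def2-SVP.

The dispersion term is taken by itself: at B3LYP-D3(BJ)/def2-SVP, in electronic energy, the D3(BJ) dispersion term moves the barrier, counted from the minimum at the reactant end of the path, by 0.3 kcal/mol, which counts as about the same.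

Two single-point levels remain to be asked about. In the calculation, going from B3LYP-D3(BJ)/def2-SVP to M06-2X/def2-TZVP//B3LYP-D3(BJ)/def2-SVP, in electronic energy in the gas phase, raises the barrier, counted from the minimum at the reactant end of the path, by 6.2 kcal/mol. On the same geometries, going from B3LYP-D3(BJ)/def2-SVP to ωB97M-V/def2-TZVP//B3LYP-D3(BJ)/def2-SVP, in electronic energy in the gas phase, raises the barrier, counted from the minimum at the reactant end of the path, by 8.9 kcal/mol.

Now the barriers themselves, in the same order of levels. With the geometry's own level the calculation finds a 45.1 kcal/mol barrier in electronic energy above the minimum at the reactant end of the path at B3LYP-D3(BJ)/def2-SVP in the gas phase. Leaving the dispersion term out yields a 45.4 kcal/mol barrier in electronic energy above the minimum at the reactant end of the path at B3LYP/def2-SVP//B3LYP-D3(BJ)/def2-SVP in the gas phase. The next single point results in a 51.4 kcal/mol barrier in electronic energy above the minimum at the reactant end of the path at M06-2X/def2-TZVP//B3LYP-D3(BJ)/def2-SVP in the gas phase. The final single point comes out as a 54.0 kcal/mol barrier in electronic energy above the minimum at the reactant end of the path at ωB97M-V/def2-TZVP//B3LYP-D3(BJ)/def2-SVP in the gas phase.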